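A: Start with what is drawn. The open chain is `C=C/C=C(\C)N`, with labels `C/[C:1](N)=[CH:2]\[CH:9]=[CH2:8]`. C1 carries a methyl group and an amino group. C2 and C9 each carry one hydrogen, and C8 is a plain methylene end.

B: And the product?

A: It is `C[C@@:1]1(N)[CH:2]=[CH:9][CH2:8]1`, a ring of four carbons. C1-C8 forms. C1-C2 drops to a single bond, C2-C9 rises to a double bond, and C9-C8 drops to a single bond. C1 ends with four different neighbours, so it is a stereocentre.

B: What would one say about the path with only these drawings?

A: The forecaster reasoned that the small ring costs energy and that the amino group would give up its conjugation with the diene once C1 becomes tetrahedral. It reasoned that both effects would make the closure uphill, and it expected an uphill step to have a late transition state. The forecaster thought that the amino group might ease the reorganisation of the pi electrons, but it expected the lost conjugation and the methyl group on the same carbon to work against that. A costly closure was therefore expected, with no great relief from the substituents.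

B: And the shape of the path?

A: The forecaster pictured the ring bond and the shift of the pi bonds going along in a single twisting motion. It expected no plateau and no second phase behind the saddle point.

B: Then let us walk along it. Conventions, please.

A: On the energies, what follows is electronic energy at B3LYP-D3(BJ)/def2-SVP in the gas phase wherever nothing else is named, with each barrier counted from the minimum at the reactant end of the path. On the bonds, by bond order is meant the Wiberg bond order in the IAO basis.

B: Where do C1 and C8 stand on the reactant side of the summit?

A: The calculation finds that at 24% of the stretch of the path in which the bonds change the electronic energy at B3LYP-D3(BJ)/def2-SVP in the gas phase is 35.8 kcal/mol above the minimum at the reactant end of the path, with C1-C8 at 2.35 Å (bond order 0.28).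

B: How high is the summit itself?

A: The calculation gives a 39.8 kcal/mol barrier in electronic energy above the minimum at the reactant end of the path at B3LYP-D3(BJ)/def2-SVP in the gas phase. On the same geometries it gives a 39.4 kcal/mol barrier in electronic energy above the minimum at the reactant end of the path at ωB97M-V/def2-TZVP//B3LYP-D3(BJ)/def2-SVP in the gas phase.

B: How does that sit with the number ventured beforehand?

A: On the height, the blind forecast of 40.0 kcal/mol for the barrier in electronic energy above the minimum at the reactant end of the path at B3LYP-D3(BJ)/def2-SVP in the gas phase came out 0.2 kcal/mol too high, which counts as a hit.

B: Where on the path does the summit lie?

A: According to the calculation, the transition state comes at 45% of the stretch of the path in which the bonds change. As for the ring bond, C1-C8 is half changed at 47% of that stretch.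

B: And the judgement on its position?

A: There the blind forecast that the transition state would be late does not hold: judged by how far the bond changes have come, the transition state is central.

B: Now look at the ring bond on the product side.

A: The calculation finds that at 76% of the stretch of the path in which the bonds change the electronic energy at B3LYP-D3(BJ)/def2-SVP in the gas phase is 31.9 kcal/mol above the minimum at the reactant end of the path, with C1-C8 at 1.91 Å (bond order 0.77).

B: Is there any second phase on the way?

A: On the course of the path, the blind forecast that the path would run in one stage holds: the path runs in one stage.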